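`[H]/N=[CH:2]\[O:7][CH:4]=O`

C2-H4 to make, C4-H4 and C2-O7 to break, all in `[H]/N=[CH:2]\[O:7][CH:4]=O>>O=[C:4]=[O:7].N=[CH2:2]`. The bonds that change in this step: a carbon-hydrogen bond forms, a carbon-hydrogen bond breaks, a carbon-oxygen bond breaks and a carbon-oxygen single bond becomes a double bond; the members of its class, steps that start from one molecule, drawn from two public data sets and recomputed here, share this pattern. In the steps of one class the same bonds change and the same ones share an atom; the members have at most 9 non-hydrogen atoms.

The reactant `[H]/N=[CH:2]\[O:7][CH:4]=O` is one open chain of five non-hydrogen atoms, with no formal charge anywhere. Reading along it: a nitrogen carrying one hydrogen, double-bonded to C2; C2, which bears its own hydrogen and is singly bonded to O7; O7, the bridging oxygen; then C4, which bears H4 and a carbonyl oxygen. H4 is the atom shared by the two carbon-hydrogen bonds that change: C4 gives it up and C2 takes it. O7 is the atom shared by the two carbon-oxygen bonds that change: C2-O7 breaks, and C4-O7 rises to a double bond. At the saddle point C2, H4, C4 and O7 form a ring of four atoms, with the nitrogen attached at C2 and the carbonyl oxygen at C4, both outside that ring. The one molecule comes apart into two. New in `O=[C:4]=[O:7]`, carbon dioxide, is a C4 with two double bonds to oxygen and no hydrogen; new in `[CH2:2]=N`, methanimine, is a C2 with two hydrogens, the former H4 one of them, and no oxygen.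

In this class one molecule passes through the saddle point; its barriers here are measured from the minimum at the reactant end of the path, at B3LYP-D3(BJ)/def2-SVP, on that level's own geometries and harmonic frequencies, the gas ideal at 1 atm, 298.15 K. To the electronic barrier are added the changes in zero-point energy and thermal enthalpy and the entropy term, which is minus the temperature times the change in entropy. This step's barrier goes from 56.4 kcal/mol in electronic energy to 52.3 kcal/mol in free energy: by -4.1 kcal/mol. 63 of this class's steps give a median correction of -4.1 kcal/mol; their middle four fifths span -5.7 kcal/mol to -2.8 kcal/mol; the step told here lies inside that range. With 4.1 kcal/mol taken off, the electronic barrier met the barrier in free energy within 1.6 kcal/mol in at least four of five counted steps; the same serves for a further step of the class. For this step the median correction gives 52.3 kcal/mol, the computed barrier 52.3 kcal/mol: a gap of 0.0 kcal/mol, inside the margin.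

How often such an estimate holds was counted on some computed cases of the class; for further cases it may hold less often.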